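Take the reaction as drawn: `C[C:2](=[O:6])[O:4][CH2:1][CH2:9]OC=O>>C[C:2]([OH:6])=[O:4].O=CO[CH:9]=[CH2:1]`. What sits on the reacting atoms? C1 is a methylene carbon that carries O4, the single-bonded oxygen of an acetate group. C9, its neighbour in the chain, is a methylene carbon that carries the oxygen of a formate group and two hydrogens, one of them H9. C2 is the carbonyl carbon of the acetate, and it bears a methyl group, a double bond to O6 and a single bond to O4.

The step drawn here, read from left to right, is an ester pyrolysis (syn elimination of an acid from a carboxylic or carbonic ester).

You start from one molecule, a two-carbon chain with an ester group at each end: acetate on C1, formate on C9. You finish with two molecules, acetic acid and vinyl formate. Which atoms take part? Six of them: H9, C9, C1, O4, C2 and O6. At the saddle point these atoms form a ring of six atoms.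

Now go through the bonds. What does O6 gain? H9-O6 forms, and O6 is now the hydroxyl oxygen of acetic acid. What does C9 give up? H9-C9 breaks, and C9 now bears one hydrogen along with its formate oxygen. What happens at the other carbon of the chain? C1-O4 breaks, and C1 is now a methylene end. C9-C1 rises to a double bond, the new carbon-carbon double bond of vinyl formate. And in the acetate group? O4-C2 rises to a double bond, with O4 now the carbonyl oxygen of the acid, and C2-O6 drops to a single bond. The methyl group remains on C2, and the formate group remains on C9 as drawn.

Counted from the reactant at its lowest located minimum; in this class one molecule passes through the saddle point; all at B3LYP-D3(BJ)/def2-SVP in the gas phase, the geometries and harmonic frequencies too. The energy that vibrations keep at absolute zero, the zero-point energy, differs between starting point and saddle point: that difference is added. The barrier goes from 51.6 kcal/mol in electronic energy to 46.4 kcal/mol with zero-point energy: by -5.2 kcal/mol. 208 reactions counted for the class: a median correction of -4.7 kcal/mol, four in five between -5.1 kcal/mol and -4.2 kcal/mol. For a further reaction of the class: its electronic barrier less 4.7 kcal/mol, margin 0.5 kcal/mol: enough in at least four of five counted reactions. Here: 46.9 kcal/mol with the median correction, 46.4 kcal/mol by the calculation: 0.5 kcal/mol apart, inside the margin.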